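The forecaster could see the two drawn reactants, the drawn product, the list of bonds that change and the method to be used; no energy, no distance and no bond order was available to it. The drawings are these: partner A is `C/[N+:7](=[C-:5]/O)C(N)=O`, which bears C5 and N7, and partner B is `[H][H]`, which bears Ha and Hb. In partner A the carbon C5 carries a formal negative charge and a hydroxy group, and it is drawn with a double bond to N7, which carries a formal positive charge, a methyl group and the carbonyl carbon of a urea unit. In the product, `C[N:7]([CH2:5]O)C(N)=O`, C5 has four single bonds. Three bonds are therefore made or unmade as drawn. C5-Ha forms. C5-Hb forms. Ha-Hb breaks. The three reacting atoms C5, Ha and Hb make up a three-membered ring at the transition state.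

The forecaster pictured C5 as a singlet carbene centre that receives lone-pair density from N7 and from the hydroxy oxygen. It reasoned that this donation should make the insertion harder than at an unsubstituted carbene. It also reasoned that the urea carbonyl would claim part of the nitrogen lone pair, so that C5 should keep some appetite for electrons. The forecaster thought that the price of breaking the bond in partner B without outside help would still be felt in the barrier. On the geometry, the forecaster expected a side-on approach with two unequal new bonds: Ha was expected to be the closer hydrogen and Hb the more distant one. On the position of the saddle point, the forecaster argued that a strongly energy-releasing reaction should keep the transition state from being late, and that the stretching needed in partner B should keep it from being early.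

The geometry comes before the energies. At the saddle point the calculation gives C5-Ha measuring 1.97 Å at the transition state, and the forecast of 1.45 Å for C5-Ha is 0.52 Å shorter than the calculated value. For the second new bond the calculation gives C5-Hb measuring 1.16 Å, and the forecast of 1.75 Å for C5-Hb is 0.59 Å longer than the calculated value. The bond within partner B is found as Ha-Hb measuring 1.22 Å, against Ha-Hb measuring 0.76 Å at the reactant end of the path.

The next question is what the climb costs. A convention is needed here: unless something else is named, an energy here is an electronic energy at M06-2X/def2-TZVP on geometries from B3LYP-D3(BJ)/def2-SVP in the gas phase, and a barrier is counted from the separated molecules. The calculation splits the climb between the partners, and the electronic distortion energy of partner A at B3LYP-D3(BJ)/def2-SVP in the gas phase, 5.0 kcal/mol, is smaller than that of partner B, 38.2 kcal/mol. Against these costs it sets an electronic interaction energy of -17.6 kcal/mol between the two distorted partners at the transition state at B3LYP-D3(BJ)/def2-SVP in the gas phase. The height itself depends on the functional: on the geometries optimised at B3LYP-D3(BJ)/def2-SVP, the saddle point's and those of the minima on both sides, the barrier in electronic energy above the separated molecules in the gas phase comes to 25.5 kcal/mol at B3LYP-D3(BJ)/def2-SVP, 34.6 kcal/mol at ωB97M-V/def2-TZVP and 35.6 kcal/mol at M06-2X/def2-TZVP. On the height, the blind forecast of 24.0 kcal/mol for the barrier in electronic energy above the separated molecules at M06-2X/def2-TZVP//B3LYP-D3(BJ)/def2-SVP in the gas phase lies 11.6 kcal/mol under the calculated value.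

What remains is how far the bonds have come at the saddle point. For this purpose by bond order is meant the Wiberg bond order in the IAO basis, by charge the IAO charge, at B3LYP-D3(BJ)/def2-SVP. According to the calculation, C5-Ha stands at 52% of its change in bond order at the transition state, while Ha-Hb stands at 79% of its change in bond order. Over all of them, the three forming and breaking bonds have made 69% of their change in bond order on average. On the position of the saddle point, the blind forecast that the transition state would be central does not hold: the saddle point is late.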